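When people quote the barrier of this step, which number do they mean?

Let us start with what sits on the reacting atoms in `O=C1CC[N+:5](=[CH2:8])[N-:9]1.C[C:7]#[C:1]c1ccc(F)cc1>>C[C:7]1=[C:1](c2ccc(F)cc2)[CH2:8][N:5]2CCC(=O)[N:9]21`. In the ring partner, C8 is a methylene end on the positively charged N5, and N9, the negatively charged nitrogen, stands next to the ring's carbonyl carbon. The alkyne has a methyl group on C7 and a fluorophenyl group on C1. Two bonds form, C8-C1 and N9-C7, while C8-N5 drops to a single bond. C1-C7 stands as a double bond in the product. The product as drawn holds two fused five-membered rings.

As drawn, from left to right, this step is a 1,3-dipolar cycloaddition of an azomethine imine to an alkyne.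

Now ask what a forecaster might say from these structures alone. The forecaster reasoned that the carbonyl would spread the negative charge of N9 and leave the dipole less reactive. It thought the alkyne would be only mildly activated by its aryl group. The forecaster expected both points to make the climb harder. On the whole step, the forecaster reasoned that two pi bonds would give way to two new single bonds. It expected the lost delocalisation of the dipole and the fused product to pay some of that back. It concluded that the step would run downhill on balance.

Now we can open the calculation. What follows is electronic energy at ωB97M-V/def2-TZVP on geometries from B3LYP-D3(BJ)/def2-SVP in the gas phase, with each barrier counted from the separated molecules, wherever nothing else is named. The calculation arrives at a barrier of 10.8 kcal/mol above the separated molecules, in electronic energy at ωB97M-V/def2-TZVP//B3LYP-D3(BJ)/def2-SVP in the gas phase. Concerning the height of the saddle point, the blind forecast of 19.0 kcal/mol for the barrier in electronic energy above the separated molecules at ωB97M-V/def2-TZVP//B3LYP-D3(BJ)/def2-SVP in the gas phase lies 8.2 kcal/mol over the calculated value.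

That bare value is where your question begins, since other kinds of energy can be quoted for the same saddle point. The next kind brings a barrier of 11.9 kcal/mol above the separated molecules, in electronic energy with zero-point energy at ωB97M-V/def2-TZVP//B3LYP-D3(BJ)/def2-SVP in the gas phase. Then comes a barrier of 11.4 kcal/mol above the separated molecules, in enthalpy at ωB97M-V/def2-TZVP//B3LYP-D3(BJ)/def2-SVP in the gas phase.

The free energy of activation is the gap in free energy between the saddle point and the reactants in their standard state, the quantity that enters a rate constant. The harmonic treatment gives a barrier of 26.1 kcal/mol above the separated molecules, in free energy (harmonic, 1 atm) at ωB97M-V/def2-TZVP//B3LYP-D3(BJ)/def2-SVP in the gas phase. The treatment of low modes gives a barrier of 26.3 kcal/mol above the separated molecules, in free energy (low modes after Grimme, 1 atm) at ωB97M-V/def2-TZVP//B3LYP-D3(BJ)/def2-SVP in the gas phase. A change of standard state brings a barrier of 24.3 kcal/mol above the separated molecules, in free energy (harmonic, 1 M) at ωB97M-V/def2-TZVP//B3LYP-D3(BJ)/def2-SVP in the gas phase. With both changes in place, the value is a barrier of 24.4 kcal/mol above the separated molecules, in free energy (low modes after Grimme, 1 M) at ωB97M-V/def2-TZVP//B3LYP-D3(BJ)/def2-SVP in the gas phase.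

Now keep the geometries and change the method and basis set. On the geometries optimised at B3LYP-D3(BJ)/def2-SVP, the saddle point's and those of the minima on both sides, the barrier in electronic energy above the separated molecules in the gas phase comes to 6.5 kcal/mol at B3LYP-D3(BJ)/def2-SVP, 11.0 kcal/mol at B3LYP-D3(BJ)/def2-TZVP, 5.2 kcal/mol at PBE0-D3(BJ)/def2-SVP, 9.0 kcal/mol at PBE0-D3(BJ)/def2-TZVP and 10.8 kcal/mol at ωB97M-V/def2-TZVP. Taking these one at a time, in electronic energy in the gas phase, the change from B3LYP-D3(BJ)/def2-SVP to B3LYP-D3(BJ)/def2-TZVP//B3LYP-D3(BJ)/def2-SVP raises the barrier, counted from the separated molecules, by 4.5 kcal/mol. Turning to the other functional, in electronic energy in the gas phase, the change from B3LYP-D3(BJ)/def2-SVP to PBE0-D3(BJ)/def2-SVP//B3LYP-D3(BJ)/def2-SVP lowers the barrier, counted from the separated molecules, by 1.3 kcal/mol. Finally, in electronic energy in the gas phase, the change from B3LYP-D3(BJ)/def2-SVP to PBE0-D3(BJ)/def2-TZVP//B3LYP-D3(BJ)/def2-SVP raises the barrier, counted from the separated molecules, by 2.5 kcal/mol.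

Last, look at where the step leads. The path closes on a reaction energy of -48.0 kcal/mol between the minima at the two ends of the path, in electronic energy at B3LYP-D3(BJ)/def2-SVP in the gas phase. The step delivers a reaction energy of -48.3 kcal/mol between the minima at the two ends of the path, in electronic energy at ωB97M-V/def2-TZVP//B3LYP-D3(BJ)/def2-SVP in the gas phase. The two sides show a reaction energy of -58.1 kcal/mol between the separate, relaxed molecules of the two sides, in electronic energy at ωB97M-V/def2-TZVP//B3LYP-D3(BJ)/def2-SVP in the gas phase. The blind forecast of -46.0 kcal/mol for the reaction energy in electronic energy between the separate, relaxed molecules of the two sides at ωB97M-V/def2-TZVP//B3LYP-D3(BJ)/def2-SVP in the gas phase lies 12.1 kcal/mol over the calculated value.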